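`FC(F)(F)[C:6]#[CH:1].C[S:4][OH:7]>>C[S@@:4](/[CH:1]=[CH:6]/C(F)(F)F)=[O:7]`

`O=[N+]([O-])c1cccc([C:6]#[CH:1])c1.C[S:4][OH:7]>>C[S@:4](/[CH:1]=[CH:6]/c1cccc([N+](=O)[O-])c1)=[O:7]`

The pair shown is made of two reactions of a single class: from left to right as drawn, a syn addition of a sulfenic acid to an alkyne over five centres, giving the vinyl sulfoxide each time.

One group separates these two reactions: the trifluoromethyl member has a trifluoromethyl group on the alkyne where the 3-nitrophenyl member has a 3-nitrophenyl ring. The left-hand side of each holds two molecules. One is the alkyne, with C1 as its end carbon and C6 as the inner carbon that bears the changed group. The other is the sulfenic acid, with a methyl group on S4 and H7 on O7. The right-hand side of each holds one molecule, the vinyl sulfoxide. It has two new bonds, C6-H7 and C1-S4, and O7-H7 is gone. C6-C1 is a triple bond on the left and a double bond on the right, and the sulfur-oxygen bond is drawn single on the left and double on the right. The changed group stands directly on C6, an atom whose bonds change, and C6 lies between it and C1. In the trifluoromethyl member, the group's carbon is bonded to C6 and carries three fluorines. In the 3-nitrophenyl member, a ring carbon is bonded to C6, and the nitro group stands two ring bonds from that carbon.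

Reactants and products keep their gas-phase structures, and the solvent model is applied to these in a single-point calculation; a difference of 1.0 kcal/mol or less is too close to call; above that, the lower reaction energy is the more negative or less positive one; one definition serves both members: right-hand side less left-hand side, taken between the separate, relaxed molecules of the two sides; the level B3LYP-D3(BJ)/def2-SVP and electronic energy are common to the four reaction energies.

The reaction energies in the gas phase are -32.3 kcal/mol (the trifluoromethyl member) and -27.1 kcal/mol (the 3-nitrophenyl member); the two differ by 5.2 kcal/mol, with the trifluoromethyl member the lower.

In a conductor-like polarizable continuum model of toluene the reaction energy of the trifluoromethyl member is -32.5 kcal/mol and that of the 3-nitrophenyl member -27.1 kcal/mol; the trifluoromethyl member's reaction energy is the lower of the two, by 5.4 kcal/mol.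

The 3-nitrophenyl member's reaction energy less the trifluoromethyl member's equals the energy of an exchange on paper, in which the 3-nitrophenyl member's reaction runs forwards and the trifluoromethyl member's backwards.

As the medium changes, the trifluoromethyl member's reaction energy shifts by -0.2 kcal/mol, the 3-nitrophenyl member's by 0.0 kcal/mol; with its sign, the difference is +5.2 kcal/mol before and +5.4 kcal/mol after the change, 0.2 kcal/mol apart.

Within the class (217 counted pairs from 172 reactions), signs aside, the median is 0.5 kcal/mol for a reaction energy's shift and 0.3 kcal/mol for a difference's change, and 0.5 kcal/mol bounds the change in eight pairs out of ten; of 144 pairs with a lower member in the gas phase, that member is still the lower in the conductor-like model of toluene in 137, the other one in none, and the call is too close in 7; that count includes this pair.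

In the case of one more pair from this class, the difference in the conductor-like model of toluene can be put equal to the one in the gas phase, a rule that is off by 0.5 kcal/mol or less eight times out of ten; of the 144 ranked pairs the ranking survives in 137; for a single reaction energy the median shift is 0.5 kcal/mol, above the difference's 0.3 kcal/mol yet under two times that; agreement between the two settings is counted; the accuracy of the continuum model is a separate matter.

Held against that rule, this pair's difference changes by 0.2 kcal/mol, within the rule's 0.5 kcal/mol; in the gas phase as in the conductor-like model of toluene, the lower reaction energy belongs to the trifluoromethyl member.

How often such an estimate holds was counted on some computed cases of the class; for further cases it may hold less often.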